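`C[c:6]1[cH:9]o[c:4](N)[c:8]1N`

An amino group sits on C4, another on the neighbouring C8, a methyl group on C6 and a hydrogen on C9 in the furan of the reaction `C[c:6]1[cH:9]o[c:4](N)[c:8]1N>>C[C:6]1=[C:8](N)[C@:4]2(N)O[C@@H:9]21`; the ring oxygen links C4 and C9. A class here gathers steps in which the same bonds change; in this step a carbon-carbon bond forms, an aromatic carbon-carbon bond becomes a double bond, two aromatic carbon-carbon bonds become single bonds and two aromatic carbon-oxygen bonds become single bonds; its fellow members are steps that start from one molecule, from a public data set, recomputed here. The sorting looks at the changing bonds and at which of them share an atom, at nothing beyond in the molecule; the members hold up to 10 non-hydrogen atoms. C4 and C9 are joined across the ring as C4-C9 forms. Around the rest of the ring, C4-C8 drops to a single bond, C8-C6 rises to a double bond and C6-C9 drops to a single bond. No atom enters or leaves, and reactant and product are isomers. The product is a bicycle of two rings that share the new bond: a four-membered carbon ring of C4, C8, C6 and C9, and a three-membered ring of C4, C9 and the oxygen. C4 now bears the amino group, the oxygen, C8 and C9, and C9 bears its hydrogen, the oxygen, C6 and C4; both are drawn as stereocentres. The double bond of the four-membered ring carries the amino group at C8 and the methyl group at C6. Gas phase, electronic energies, barriers from the minimum at the reactant end of the path; the geometries come from B3LYP-D3(BJ)/def2-SVP. This step's barrier reads 87.9 kcal/mol at B3LYP-D3(BJ)/def2-SVP and 86.4 kcal/mol at ωB97M-V/def2-TZVP, a move by -1.5 kcal/mol. In its class, 61 steps computed alike, the same change comes to -2.3 kcal/mol in the median and to between -3.2 kcal/mol and -1.2 kcal/mol in eight of ten: this step lies inside that span. Take the barrier at B3LYP-D3(BJ)/def2-SVP of a next step computed alike and add the median of its class; the barrier at ωB97M-V/def2-TZVP should lie within 1.1 kcal/mol of that: it held in eight of ten or more of these steps. Taken as it is, this step's barrier at B3LYP-D3(BJ)/def2-SVP misses the one at ωB97M-V/def2-TZVP by 1.5 kcal/mol; once the median is added the distance is 0.8 kcal/mol (the sum: 85.6 kcal/mol): within the allowance. This step belongs to the 61 steps counted.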